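The question is how high the barrier of the step `CC(=O)[N-:4][N+:9](C)=[CH2:6].c1ccc([C:8]#[CH:3])nc1>>CC(=O)[N:4]1[N:9](C)[CH2:6][C:8](c2ccccn2)=[CH:3]1` lies and what its transition state looks like. The forecaster could see the two structures, the bonds that change, the level and the medium, but it could see no number of the calculation. As drawn, from left to right, this step is a 1,3-dipolar cycloaddition of an azomethine imine to an alkyne. Partner A is `[CH2:6]=[N+:9](C)[N-:4]C(C)=O`, which bears N4, C6 and N9, and partner B is `[CH:3]#[C:8]c1ccccn1`, which bears C3 and C8. Partner A carries the acetyl group on N4 and the methylene end C6 on N9, and N9 also bears a methyl group. Partner B carries the pyridyl ring on C8, and C3 is the terminal alkyne carbon. C6-C8 forms and N4-C3 forms in the same step, while C6-N9 drops to a single bond and C8-C3 drops to a double bond. The product `CC(=O)N1C=C(c2ccccn2)CN1C` holds a five-membered ring.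

The forecaster reasoned that the acyl group would draw density out of N4. It reasoned, mistakenly, that C6 would then be the nucleophilic end of partner A; in an azomethine imine that end is the terminal nitrogen, N4. The forecaster wrongly argued that C8 would be the electrophilic end of partner B because the pyridyl ring should withdraw electrons; such a ring in fact makes the far carbon, C3, the electrophilic end. The forecaster also wrongly held that conjugation with that ring should stabilise developing negative character at C3, whereas it would do so at C8, which bears the ring. The forecaster concluded that C6-C8 would be the shorter of the two forming bonds at the transition state, since on those mistaken premises N4 should be the less reactive terminus and C3 the less electrophilic alkyne carbon. An acyl group on the anionic nitrogen should make partner A a stabilised dipole. An alkyne should be a poorer partner than an activated alkene because its linear geometry must bend. The pyridyl ring should offer useful activation against that. The forecaster judged the barrier from these points. The forecaster argued that a strongly exothermic ring formation should place the transition state early on the path. Forming bonds still well above their product lengths should point the same way.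

The calculation locates a transition state with a single imaginary frequency of 336i cm-1. In that mode, C6-C8 makes up 70% of the stretching of the two forming bonds in the imaginary mode, and N4-C3 makes up 30% of the stretching of the two forming bonds in the imaginary mode. The optimised structure has C6-C8 at 2.22 Å at the transition state. The forecast of 2.15 Å for C6-C8 was 0.07 Å too short, which counts as a hit. The second forming bond stands with N4-C3 at 2.34 Å. The forecast of 2.35 Å for N4-C3 was 0.01 Å too long, which counts as a hit. The ring closure ends with C6-C8 at 1.51 Å at the product end of the path and N4-C3 at 1.39 Å.

Turning to the separate partners, the gap from the HOMO of partner B to the LUMO of partner A at B3LYP-D3(BJ)/def2-SVP, 5.3 eV, is larger than the gap from the HOMO of partner A to the LUMO of partner B at B3LYP-D3(BJ)/def2-SVP, 4.8 eV. The level is ωB97M-V/def2-TZVP//B3LYP-D3(BJ)/def2-SVP in the gas phase and the energies are given in electronic energy with zero-point energy, unless something else is named; a barrier is counted from the separated molecules. Bending the two partners into their transition-state shapes has a price: the electronic distortion energy of partner A at B3LYP-D3(BJ)/def2-SVP in the gas phase, 12.3 kcal/mol, is larger than that of partner B, 10.5 kcal/mol. Against that price stands an electronic interaction energy of -19.3 kcal/mol between the two distorted partners at the transition state at B3LYP-D3(BJ)/def2-SVP in the gas phase. The 12.3 kcal/mol of electronic energy to distort partner A, the 10.5 kcal/mol of electronic energy to distort partner B and the electronic interaction energy of -19.3 kcal/mol between them add up to the barrier of 3.5 kcal/mol in electronic energy above the separated molecules at B3LYP-D3(BJ)/def2-SVP in the gas phase. For the step as a whole, the calculation arrives at a barrier in electronic energy with zero-point energy above the separated molecules at ωB97M-V/def2-TZVP//B3LYP-D3(BJ)/def2-SVP in the gas phase that comes to 8.7 kcal/mol. The blind forecast of 15.0 kcal/mol for the barrier in electronic energy with zero-point energy above the separated molecules at ωB97M-V/def2-TZVP//B3LYP-D3(BJ)/def2-SVP in the gas phase was 6.3 kcal/mol too high. Across the complete step stands a reaction energy in electronic energy with zero-point energy between the separate, relaxed molecules of the two sides at ωB97M-V/def2-TZVP//B3LYP-D3(BJ)/def2-SVP in the gas phase that comes to -63.7 kcal/mol.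

The last question concerns the position of the transition state along the path. Bond orders are Wiberg bond orders in the IAO basis, at B3LYP-D3(BJ)/def2-SVP. The forming bonds carry a bond order of 0.31 for C6-C8 at the transition state and a bond order of 0.23 for N4-C3. Beside them stand a bond order of 1.42 for C6-N9 and a bond order of 2.47 for C8-C3. C6-C8 has covered 30% of the way to its product bond order, and N4-C3 has covered 21% of the way to its product bond order. On average the two forming bonds stand at 26% of their change in bond order. The pair shows a synchronicity of 0.81 at the transition state. The blind forecast that the transition state would be early holds: the transition state is early.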